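Which bonds have to be made and broken in `C/[N+:2]([CH2-:5])=[CH:3]/C#N.C[C:6]#[C:4]C(F)(F)F>>C[N:2]1[CH2:5][C:4](C(F)(F)F)=[C:6](C)[C@H:3]1C#N`? Take the new ones: C3-C6 forms and C5-C4 forms, and you can find both in the product ring. And what breaks? As drawn, no bond breaks outright. N2-C3 drops to a single bond; C6-C4 drops to a double bond, and those two carbons stay joined.

Now, what are the partners? One is an azomethine ylide. C5 is a methylene end with a formal minus charge. It is bonded to N2, which carries the formal plus charge and a methyl group and has a double bond to C3. C3 bears a hydrogen and the cyano group. The other partner is an internal alkyne: C6 bears a methyl group and C4 bears the trifluoromethyl group. Count the atoms: three from the ylide, two from the alkyne, five in the ring. So this is a cycloaddition that closes a five-membered ring.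

Which end meets which? Both partners are unsymmetrical, so you can draw two orientations, and this reaction shows one of them. The methylene end C5 bonds to C4, the carbon with the trifluoromethyl group. C3, the carbon with the cyano group, bonds to C6, the carbon with the methyl group.

What does the product look like? N2 is now a neutral ring nitrogen that keeps its methyl group, and the formal charges are gone. C4 and C6 form the double bond of the ring and carry the trifluoromethyl and methyl groups. C5 is a ring methylene between N2 and C4. C3 holds a hydrogen, the cyano group, N2 and C6, four different substituents, so it is a stereocentre, and the drawing gives one configuration of it.

No structure was relaxed in a solvent: each number there rests on single points at the gas-phase geometries and is set against the gas phase; energies are electronic, at B3LYP-D3(BJ)/def2-SVP, the barrier counted from the complex of the two partners; 0.5 kcal/mol or less counts as about the same. The calculation gives this step a barrier of 7.2 kcal/mol in the gas phase. In the conductor-like model acetonitrile lowers the barrier by 0.9 kcal/mol and toluene lowers it by 0.4 kcal/mol: the second counts as about the same as in the gas phase. In SMD acetonitrile lowers the barrier by 0.5 kcal/mol and toluene raises it by 0.2 kcal/mol: both count as about the same as in the gas phase. The two continuum models part most for toluene: SMD gives a barrier 0.6 kcal/mol higher than the conductor-like model. The charges are IAO charges. The labelled atoms are N2, C3 and C5 of the ylide and C4 and C6 of the alkyne: at them C3-C6 and C5-C4 form, N2-C3 drops to a single bond, and C6-C4 drops to a double bond. At the transition state the labelled atoms bear 0.18 e less charge, signs aside, than at the reactant end of the path. In every 100 steps computed alike whose labelled atoms bear over 0.10 e less charge, signs aside, at the transition state, acetonitrile in the conductor-like model lowers the barrier in 31, raises it in 33 and leaves it about the same in 36: this step belongs to the 31 with the lower barrier; in SMD acetonitrile leaves this step's barrier about the same.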